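`CC(=O)c1ccc([N:9]2[CH2:2][CH2:6][C:3]2=O)cc1>>CC(=O)c1ccc([N:9]=[C:3]=O)cc1.[CH2:2]=[CH2:6]`

`O=[C:3]1[CH2:6][CH2:2][N:9]1c1c(F)c(F)c(F)c(F)c1F>>O=[C:3]=[N:9]c1c(F)c(F)c(F)c(F)c1F.[CH2:6]=[CH2:2]`

Each of the two reactions drawn here, read from left to right, is a [2+2] cycloreversion of a beta-lactam to an alkene and an isocyanate.

The single change between the two structures is the aryl group on the ring nitrogen N9. The 4-acetylphenyl member carries a benzene ring with an acetyl group para to the ring carbon bonded to N9. The pentafluorophenyl member carries a benzene ring with a fluorine atom on each of the five remaining ring carbons, two of them ortho to the carbon bonded to N9. Each reactant is a lactam built on a four-membered ring, with its aryl group on nitrogen. Around that ring lie N9, the methylene carbon C2, the methylene carbon C6 and the carbonyl carbon C3, which closes back onto N9. In both members, C6-C3 and C2-N9 break: these are two opposite bonds of the ring. The other two ring bonds remain: C6-C2 rises to a double bond, and N9-C3 rises to a double bond. The varied group stands directly on N9, a reacting atom at one end of C2-N9 and of N9-C3. C2 and C6 leave as ethene. The remaining atoms form the aryl isocyanate, in which C3 keeps its oxygen: 4-acetylphenyl isocyanate from the 4-acetylphenyl member and pentafluorophenyl isocyanate from the pentafluorophenyl member.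

No structure is optimised anew for the other kind of energy: geometries and harmonic frequencies are those of B3LYP-D3(BJ)/def2-SVP; the level and the medium stay the same throughout: B3LYP-D3(BJ)/def2-SVP, in the gas phase; two barriers that lie 1.0 kcal/mol or less apart count as too close to call; both members' barriers are counted from the reactant at its lowest located minimum; the free energies are for 298.15 K, each molecule taken as an ideal gas at 1 atm. In electronic energy the calculation gives 58.5 kcal/mol for the 4-acetylphenyl member and 53.7 kcal/mol for the pentafluorophenyl member: the two lie 4.8 kcal/mol apart, and the pentafluorophenyl member has the lower barrier. The 4-acetylphenyl member comes to a barrier of 53.9 kcal/mol in free energy, the pentafluorophenyl member to one of 49.6 kcal/mol: the pentafluorophenyl member has the lower barrier, by 4.3 kcal/mol. The 4-acetylphenyl member's barrier moves by -4.6 kcal/mol from electronic energy to free energy, the pentafluorophenyl member's by -4.1 kcal/mol; the gap, the pentafluorophenyl member's barrier less the 4-acetylphenyl member's, goes from -4.8 kcal/mol to -4.3 kcal/mol: a move of 0.5 kcal/mol. For the 41 pairs counted in this class, which 32 reactions make up, a gap moves by 0.6 kcal/mol in the median where a barrier moves by 4.2 kcal/mol (sizes alone), and by 1.0 kcal/mol or less in eight pairs of ten; of the 12 pairs with a called gap in electronic energy the order is the same in free energy for 8, the other way round for none and too close to call for 4; this pair is one of those counted. For a further pair of this class, carry the gap over from electronic energy to free energy unchanged and allow 1.0 kcal/mol, which covers eight cases of ten; against a gap's 0.6 kcal/mol, a barrier's own median move is 4.2 kcal/mol: twice as much or more; the 1.0 kcal/mol comes from the spread of the gaps' moves and says nothing of the error of the harmonic treatment. This pair's own move of the gap, 0.5 kcal/mol, lies within the 1.0 kcal/mol that covers eight cases of ten; the pair's order holds: the pentafluorophenyl member has the lower barrier in electronic energy and in free energy.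

How often such an estimate holds was counted on some computed cases of the class; for further cases it may hold less often.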